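Which groups sit on or next to the reacting atoms? In `C[C:5](=O)[N:7](C)/[C:8](C)=[N:2]/c1ccc(C#N)cc1>>C[C:5](=O)[N:2](c1ccc(C#N)cc1)/[C:8](C)=[N:7]/C` they are an acetyl group, a methyl group on N7, a methyl group on C8, and a phenyl ring on N2 that carries a cyano group in the para position.

As drawn, from left to right, this step is a 1,3-shift of an acyl group between the two nitrogens of an amidine.

Where does the acyl group stand in the reactant? C5 is the carbonyl carbon of the acetyl group. It bears a methyl group and the carbonyl oxygen, and its third neighbour is N7. N7 is bonded by single bonds to three carbons: C5, the carbon of its methyl group, and C8.

What joins the two nitrogens? C8 does. It bears a methyl group, a single bond to N7 and a double bond to N2. Besides C8, N2 has one further neighbour, a carbon of the phenyl ring, and it holds no acyl group in the reactant.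

Which bonds change? The bond C5-N2 forms and the bond C5-N7 breaks, so one bond of each kind is counted. Between the nitrogens, N7-C8 rises to a double bond and C8-N2 drops to a single bond. C5 keeps its methyl group and its oxygen, and C8 keeps its methyl group. The phenyl ring and the cyano group appear unchanged on both sides.

What is new in the product? In `C/[N:7]=[C:8](\C)[N:2]([C:5](C)=O)c1ccc(C#N)cc1` the acetyl group stands on N2, which now bears C5, C8 and the phenyl ring, each through a single bond, while N7 bears its methyl group and a double bond to C8.

Counted from the reactant at its lowest located minimum; in this class one molecule passes through the saddle point; all at B3LYP-D3(BJ)/def2-SVP in the gas phase, the geometries and harmonic frequencies too. Vibrations keep half a quantum each even at absolute zero: the zero-point energy; its change on the way to the saddle point goes into the barrier. A correction of -1.8 kcal/mol leads from 30.4 kcal/mol in electronic energy to 28.6 kcal/mol with zero-point energy. In the 59 reactions counted for this class the median correction is -1.7 kcal/mol, four in five from -2.0 kcal/mol to -1.4 kcal/mol. Taking 1.7 kcal/mol off the electronic barrier of each of these reactions gave the one with zero-point energy to within 0.3 kcal/mol in at least four cases in five: the margin to keep. What the median correction gives here, 28.7 kcal/mol, misses the computed 28.6 kcal/mol by 0.1 kcal/mol: inside the margin.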